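`Fc1cccc(C[N+:8]([B-:7](F)(F)[CH2:3][CH:1]=[CH2:6])=[CH2:2])c1>>Fc1cccc(C[N:8]([B:7](F)F)[CH2:2][CH2:6][CH:1]=[CH2:3])c1`

`F[B-:7](F)([CH2:3][CH:1]=[CH2:6])[N+:8](Cc1ccco1)=[CH2:2]>>F[B:7](F)[N:8](Cc1ccco1)[CH2:2][CH2:6][CH:1]=[CH2:3]`

One class holds both reactions shown: taken from left to right as drawn, either one is a transfer of the allyl group from boron to the imine carbon within the adduct of an allylborane with an imine, over a ring of six, giving an aminoborane.

Both members share one reacting core. On the left-hand side of each reaction stands a single molecule with two formal charges: a negative one on the four-coordinate boron B7 and a positive one on N8. B7 carries two fluorines and the allyl group, bonded through C3; C3 is joined to C1, and C1 is double-bonded to the terminal carbon C6. N8 is bonded to B7, double-bonded to the methylene carbon C2, and bonded to another methylene carbon, which bears the varied group. The right-hand side is again one molecule, now with no formal charges: B7 has three bonds, to two fluorines and N8, and N8 has three single bonds, to B7, C2 and the methylene carbon of the varied group. The chain on N8 runs through C2, C6 and C1 to the terminal carbon C3. C6-C2 forms and C3-B7 breaks. C1-C3 rises to a double bond. C6-C1 drops to a single bond, and N8-C2 drops to a single bond as well. The one group changed is the ring on the methylene carbon: a phenyl ring with fluorine at its meta position in the 3-fluorophenyl member, and a furan ring joined through the carbon next to its oxygen in the 2-furyl member. On each side that methylene carbon separates the ring from N8, an atom whose bonds change; the ring stands on no such atom and next to none.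

Lower means further towards the negative; at 1.0 kcal/mol or less apart, two reaction energies are too close to call; both reaction energies are defined alike: the difference between the reactant and the product, each at its lowest located minimum, with the left-hand side subtracted; only the medium changes; the reaction energies stay electronic and at B3LYP-D3(BJ)/def2-SVP; in the solvent model no structure is relaxed again: reactants and products stand as optimised in the gas phase.

In the gas phase the reaction energy of the 3-fluorophenyl member is -24.6 kcal/mol and that of the 2-furyl member -24.4 kcal/mol, 0.2 kcal/mol from each other: no lower member is named.

Taken in a conductor-like polarizable continuum model of acetonitrile, the reaction energy is -19.6 kcal/mol in the 3-fluorophenyl member's case and -18.5 kcal/mol in the 2-furyl member's; the two differ by 1.1 kcal/mol, with the 3-fluorophenyl member the lower.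

Subtracting the 3-fluorophenyl member's reaction energy from the 2-furyl member's gives the energy of a formal exchange: the 2-furyl member's reaction forwards, the 3-fluorophenyl member's backwards.

On going from the gas phase to the conductor-like model of acetonitrile the reaction energy of the 3-fluorophenyl member shifts by +5.0 kcal/mol, the one of the 2-furyl member by +5.9 kcal/mol; with its sign, the difference is +0.2 kcal/mol before and +1.1 kcal/mol after the change, 0.9 kcal/mol apart.

For this class the count runs over 182 pairs, which draw on 134 reactions: one reaction energy shifts by 5.5 kcal/mol and a pair's difference by 0.6 kcal/mol (median sizes); in eight pairs out of ten the difference changes by 1.2 kcal/mol at most; a lower member is named in the gas phase in 102 pairs; in the conductor-like model of acetonitrile that member stays lower in 86, gives way in none, and the call is too close in 16; the pairs counted for the class include this pair.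

If a further pair from the class is to be judged, take the difference in the conductor-like model of acetonitrile to be its value in the gas phase: within 1.2 kcal/mol of that value eight times out of ten; the lower member stays the lower in 86 of 102 pairs that can be ranked; for a single reaction energy the median shift is 5.5 kcal/mol: at least twice a difference's 0.6 kcal/mol; what is measured is the change of medium, not the error of the continuum model.

This pair: a change of 0.9 kcal/mol in the difference, within the 1.2 kcal/mol that covers eight pairs in ten; the call is too close in the gas phase; in the conductor-like model of acetonitrile the lower reaction energy belongs to the 3-fluorophenyl member.

How often such an estimate holds was counted on some computed cases of the class; for further cases it may hold less often.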